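On seeing the two structures the forecaster thought of a single movement of atoms across a ring. The step, with its atoms numbered, is `C[C:8]1=[C:1](c2cccc(F)c2)[CH2:3]S[CH2:4]1>>C[c:8]1[c:1](-c2cccc(F)c2)[cH:3]s[cH:4]1.[H][H]`. The step drawn here, read from left to right, is a loss of dihydrogen from a five-membered ring (a 1,4-elimination across the ring).

C3 and C4 are the two ring carbons joined to sulfur, and each carries a hydrogen that leaves: H3 on C3 and H4 on C4. C1 and C8 share the double bond of the starting ring. C1 bears the fluorophenyl group and C8 bears the methyl group. H3-C3 and C4-H4 break and H3-H4 forms. In the product ring C3-C1 and C8-C4 gain double-bond character, while C1-C8 drops to a single bond.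

The forecaster thought the methyl group and the fluorophenyl group would play no direct part and would only ease the barrier slightly. It reasoned that the sulfur would keep C3 and C4 close enough for the two hydrogens to reach each other, yet bringing them to bonding distance while both carbon-hydrogen bonds stretch should cost energy. The forecaster reasoned that both carbon-hydrogen bonds would be partly broken before H3-H4 had formed, and it argued that this cost should set the height of the barrier. At the saddle point both carbon-hydrogen bonds should be clearly stretched, and H3-H4 should be somewhat longer than in the finished molecule. The forecaster reasoned that the need to form H3-H4 would keep the saddle point near the middle of the path, and it concluded that the transition state should be central.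

Now for the calculation. Energies are given in electronic energy at ωB97M-V/def2-TZVP//B3LYP-D3(BJ)/def2-SVP in the gas phase and a barrier is counted from the minimum at the reactant end of the path, unless something else is named. On the height of the climb, the barrier in electronic energy above the minimum at the reactant end of the path in the gas phase, always with the saddle point and the minima on both sides as optimised at B3LYP-D3(BJ)/def2-SVP, comes to 59.4 kcal/mol at B3LYP-D3(BJ)/def2-SVP, 58.7 kcal/mol at PBE0-D3(BJ)/def2-TZVP, 65.8 kcal/mol at ωB97X-D/6-311+G(d,p), 64.9 kcal/mol at ωB97X-D/def2-SVP and 62.7 kcal/mol at ωB97M-V/def2-TZVP. The blind forecast of 45.0 kcal/mol for the barrier in electronic energy above the minimum at the reactant end of the path at ωB97M-V/def2-TZVP//B3LYP-D3(BJ)/def2-SVP in the gas phase was 17.7 kcal/mol too low.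

What of the surrounding medium? The barrier, counted from the reactant at its lowest located minimum, moves by 0.7 kcal/mol on the way from the gas phase into the SMD (solvation model based on density) continuum model of acetonitrile, at B3LYP-D3(BJ)/def2-SVP, in electronic energy: the two values count as about the same. A second medium gets the same test: the barrier, counted from the reactant at its lowest located minimum, moves by 0.7 kcal/mol on the way from the gas phase into the SMD (solvation model based on density) continuum model of toluene, at B3LYP-D3(BJ)/def2-SVP, in electronic energy: the two values count as about the same. The two ends of the step are separated by a 15.1 kcal/mol reaction energy between the minima at the two ends of the path, in electronic energy at ωB97M-V/def2-TZVP//B3LYP-D3(BJ)/def2-SVP in the gas phase.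

Next comes the geometry of the saddle point. For the forming bond, the optimised structures give an H3-H4 distance of 1.03 Å at the transition state and an H3-H4 distance of 0.76 Å at the product end of the path. The blind forecast of 1.05 Å for H3-H4 at the transition state was 0.02 Å too long, which counts as a hit.

On one side of the sulfur, the stretch runs from an H3-C3 distance of 1.10 Å at the reactant end of the path to an H3-C3 distance of 1.53 Å at the transition state. The forecast of 1.40 Å for H3-C3 was 0.13 Å too short.

The other side of the sulfur goes from a C4-H4 distance of 1.10 Å at the reactant end of the path to a C4-H4 distance of 1.55 Å at the transition state. H3-C3 at the transition state, 1.53 Å, and C4-H4, 1.55 Å, are about the same.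

Lengths tell only part of the story, and bond orders come next. By bond order is meant the Wiberg bond order in the IAO basis, by charge the IAO charge, at B3LYP-D3(BJ)/def2-SVP. The three bonds to hydrogen stand with H3-C3 with a bond order of 0.45 at the transition state, C4-H4 with a bond order of 0.44 and H3-H4 with a bond order of 0.44. Within the ring, the saddle point has C3-C1 with a bond order of 1.24, C8-C4 with a bond order of 1.26 and C1-C8 with a bond order of 1.51.

The departing hydrogens can be followed by their charges. H3 goes from a charge of 0.14 e on H3 at the reactant end of the path to a charge of 0.01 e on H3 at the transition state. H4 goes from a charge of 0.14 e on H4 at the reactant end of the path to a charge of 0.01 e on H4 at the transition state.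

How far has each bond come at the saddle point? H3-H4 has covered 45% of the way to its product bond order. H3-C3 has covered 52% of the way to its product bond order, and C4-H4 has covered 53% of the way to its product bond order. Along the path C4-H4 and H3-C3 change together. On average the three forming and breaking bonds stand at 50% of their change in bond order at the transition state. The blind forecast that the transition state would be central holds: the saddle point is central.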